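Which bonds have to be made and broken in `O=C[C:3]([CH:7]=[CH2:5])=[CH2:4].C1CC[C:6](=[S:1])C1>>O=C[C:3]1=[CH:7][CH2:5][S:1][C:6]2(CCCC2)[CH2:4]1`? C4-C6 and C5-S1 form. Each pair of atoms bonded on the left stays bonded on the right: C4-C3, C7-C5 and C6-S1 each drop to a single bond, and C3-C7 rises to a double bond.

As drawn, from left to right, this step is a hetero-Diels-Alder reaction of a diene with a thiocarbonyl compound.

What are the two molecules on the left? The diene `[CH2:5]=[CH:7][C:3](=[CH2:4])C=O` is a chain of four carbons, with C4 and C5 as its two ends and C3 and C7 between them. Both ends are methylene ends. Its formyl group stands on C3, and C7 carries one hydrogen. The thiocarbonyl compound `[S:1]=[C:6]1CCCC1` is a five-membered carbon ring with a sulfur atom double-bonded to one ring member. That ring member is C6, and the sulfur is S1.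

Which end of the diene meets which atom? C4, the end bonded to the formyl-bearing C3, meets the ring carbon C6. C5, the end bonded to C7, meets S1.

What stands on the right? The product `O=C[C:3]1=[CH:7][CH2:5][S:1][C:6]2(CCCC2)[CH2:4]1` is a single molecule containing a six-membered ring with one sulfur atom in it. C6 is now a spiro centre, the one atom shared by this ring and the five-membered carbon ring.

The class is one in which two molecules become one; everything here is at B3LYP-D3(BJ)/def2-SVP in the gas phase, the geometries and harmonic frequencies too; both reaction energies are taken between the separate, relaxed molecules of the two sides, the reactant side's energy being taken off the product side's; each species counts as an ideal gas at 1 atm, 298.15 K; what is called the entropy term is minus the temperature times the change of entropy: plus where entropy is lost, minus where it is gained. This step's reaction energy: -41.7 kcal/mol in electronic energy, -23.9 kcal/mol in free energy; the correction is +17.8 kcal/mol. The entropy term alone comes to +14.6 kcal/mol: the product is one molecule where two moved and turned freely, and that motion is now vibration; zero-point energy and thermal enthalpy make up the other +3.2 kcal/mol of the correction.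

Taking every class together, over 30,148 computed steps in which two molecules become one, none larger than 28 non-hydrogen atoms, the corrections have their median at +18.1 kcal/mol; +16.0 kcal/mol to +19.8 kcal/mol holds four in five; for a similar step of a class not counted here the rule by the count of molecules says: add 18.1 kcal/mol to its electronic reaction energy; margin 2.1 kcal/mol. That margin comes from the classes counted, most of them cycloadditions, and does not hold for every class: many steps that join two molecules add only about 15 kcal/mol. In this class by itself 160 steps are counted: a median correction of +17.9 kcal/mol, with four in five from +16.9 kcal/mol to +18.9 kcal/mol; the step told here stands inside that range. To estimate the reaction energy in free energy of a further step of this class, add 17.9 kcal/mol to its electronic reaction energy and allow a margin of 1.0 kcal/mol, that range's farthest reach from its median, which covers at least four in five of the counted steps; what the margin covers is the correction's spread, not the error of a reaction energy.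

Here the rule by the count of molecules yields -23.6 kcal/mol and the calculation -23.9 kcal/mol: a gap of 0.3 kcal/mol, inside that rule's margin of 2.1 kcal/mol. With the class known, -41.7 kcal/mol plus 17.9 kcal/mol comes to -23.8 kcal/mol, which leaves 0.1 kcal/mol to the computed -23.9 kcal/mol, inside the class's margin of 1.0 kcal/mol; on this step the class's rule is the closer of the two.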